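`Fc1cc(F)cc([C@:8]23[CH:10]=[CH:9][C@H:11]([CH:5]=[CH:1]2)[CH2:4][CH2:3]3)c1`

Bridgehead C8 carries a phenyl ring with two fluorines, each meta to the ring carbon bonded to C8, while bridgehead C11 at the opposite end of the bicycle carries one hydrogen. The reaction as drawn is `Fc1cc(F)cc([C@:8]23[CH:10]=[CH:9][C@H:11]([CH:5]=[CH:1]2)[CH2:4][CH2:3]3)c1>>Fc1cc(F)cc(-[c:8]2[cH:10][cH:9][cH:11][cH:5][cH:1]2)c1.[CH2:4]=[CH2:3]`. The step drawn here, read from left to right, is a retro-Diels-Alder loss of an alkene from a bicyclooctadiene to an arene.

Three bridges link C8 and C11 in the reactant, `Fc1cc(F)cc([C@:8]23[CH:10]=[CH:9][C@H:11]([CH:5]=[CH:1]2)[CH2:4][CH2:3]3)c1`. One runs through C10 and C9, with a double bond between those two carbons. A second runs through C1 and C5, again with a double bond between its two carbons. The third runs through C3 and C4, two methylene groups joined by a single bond. Any two bridges, with the bridgeheads, close a six-membered ring. C10, C9, C1 and C5 each bear one hydrogen, and C3 and C4 each bear two. The fluorines sit on the aryl ring, away from every bond in the change, and that ring stays as drawn.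

Two bonds break: C8-C3 and C11-C4, the two links that tie the saturated bridge to the bridgeheads. C4-C3 rises to a double bond, and that bridge leaves as ethene, `C=C`. C8-C10, C8-C1, C9-C11 and C11-C5 gain double-bond character. C10-C9 and C5-C1, drawn double in the reactant, become bonds of a benzene ring. What is new in `Fc1cc(F)cc(-[c:8]2[cH:10][cH:9][cH:11][cH:5][cH:1]2)c1` is that ring of C8, C10, C9, C11, C5 and C1, where C8 bears the difluorophenyl ring and the other five carbons bear one hydrogen each.

Counted from the reactant at its lowest located minimum: electronic energies, gas phase, geometries from B3LYP-D3(BJ)/def2-SVP throughout. This step's barrier reads 30.9 kcal/mol at M06-2X/def2-TZVP and 34.1 kcal/mol at ωB97M-V/def2-TZVP, a move by +3.2 kcal/mol. In its class, 112 steps computed alike, the same change comes to +3.2 kcal/mol in the median and to between +2.9 kcal/mol and +3.5 kcal/mol in eight of ten: this step lies inside that span. Add the class's median to a barrier at M06-2X/def2-TZVP: in eight of ten or more of these steps the sum lay within 0.3 kcal/mol of the barrier at ωB97M-V/def2-TZVP; on a next step of the class allow for as much. For this step the sum is 34.1 kcal/mol and the barrier at ωB97M-V/def2-TZVP 34.1 kcal/mol: 0.0 kcal/mol apart, within the allowance; taken as it is, the barrier at M06-2X/def2-TZVP misses that at ωB97M-V/def2-TZVP by 3.2 kcal/mol; this step is itself among the 112 steps counted.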